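A: How high is the barrier in these amides?

B: Start from the drawings, and keep the figures for later. The step, each time, is a turn around the carbon-nitrogen bond of an N-aryl amide.

A: Where do the geometries and energies come from?

B: Both geometries and energies come from a neural network potential named OrbMol v2.

A: Then show me the first molecule, and tell me what sits around its amide.

B: `C1CN([C@H]([C:1]([NH:3][c:2]2c(c3CCCCc3s2)C(NCCOC)=O)=[O:4])C1)C(C1CC1)=O` is case A. C1 carries O4 and a pyrrolidine carbon, and the ring nitrogen of that pyrrolidine bears a cyclopropanecarbonyl group. N3 carries H3 and C2, a thiophene carbon; the thiophene is fused to a saturated carbon ring, and the ring carbon beside C2 bears a second amide with a methoxyethyl chain.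

A: And along the path?

B: The side of O4 of case A is held by C2 at the outset and by H3 at the finish. At the top C1-N3 of case A comes to 1.44 Å; it is 1.36 Å at the outset and 1.38 Å at the finish. The group joined through C2-N3 of case A turns as well.

A: Next one, please.

B: `N(C1CCCC1)S(=O)(=O)c1c(C)[c:10](cc(c1)-c1[nH]c(sc1)=O)[NH:6][C:9](CCC)=[O:8]` is case B. C9 carries O8 and a propyl chain, while N6 carries H6 and C10 of a benzene ring. A methyl group stands on a ring carbon beside C10, and the ring also holds a thiazolone and a sulfonamide whose nitrogen bears a cyclopentyl group.

A: What does this path do?

B: At the outset C10 of case B stands on the side of O8, and at the finish H6 does. C9-N6 of case B reads 1.45 Å at the top, against 1.37 Å at the outset and 1.38 Å at the finish. A turn about N6-C10 of case B comes with the motion.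

A: And the third?

B: `c1([c:12]([C:16](=[O:13])[NH:11][c:15]2c(Cl)c[n+]([O-])cc2Cl)c2cccc(OC)n2n1)C(F)(F)F` is case C. C16 carries O13 and C12, a carbon of the five-membered part of a fused pyrazolopyridine with trifluoromethyl and methoxy groups. N11 carries H11 and C15 of a pyridine ring with an oxygen on its ring nitrogen, and chlorine stands on both carbons beside C15.

A: What moves here?

B: The side of O13 of case C is held by C15 at the outset and by H11 at the finish. C16-N11 of case C goes from 1.40 Å at the outset to 1.46 Å at the top and to 1.39 Å at the finish. C12-C16 of case C turns as well on the way. A turn about N11-C15 of case C comes with the motion.

A: How do the barriers rank?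

B: Gas-phase electronic energy is meant, counted from the first minimum. The profile of the first path gives a barrier of 21.1 kcal/mol for case A. One starting conformer of each molecule was followed. The step of case A ends 13.7 kcal/mol above its start. The second profile gives a barrier of 15.3 kcal/mol for case B. The end of case B lies 3.4 kcal/mol above the start. The third path makes a climb of 10.0 kcal/mol to the saddle point for case C. The end of case C lies at 0.1 kcal/mol against the start, which counts as level. Put side by side, the figures settle the ranking. The barriers rise in the order case C, case B, case A.

A: How many saddle points went into that?

B: Each molecule has one located saddle point here, and more may exist.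

A: And what stands behind the energies?

B: OrbMol v2 imitates ωB97M-V/def2-TZVPD.

A: What about reading the gaps across the set?

B: These are different molecules, so a gap in barrier need not come from the axis alone.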